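Take nothing on trust, and begin at the reactant end of the path, where every bond stands as drawn: `[BH3-:7][NH3+:5].CC(C)(CC#N)[CH:6]=[O:8]>>[BH2:7][NH2:5].CC(C)(CC#N)[CH2:6][OH:8]`. The step drawn here, read from left to right, is a transfer of two hydrogens from an amine borane to a carbonyl group. Read the left side atom by atom. B7 and N5 are bonded to each other; B7 carries a formal negative charge and N5 a formal positive one. H7 is one of the three hydrogens on B7, and H5 is one of the three on N5. In the second molecule, C6 is double bonded to O8 and carries one hydrogen of its own. C6 is joined to a carbon that bears two methyl groups and a methylene group, and that methylene group bears the cyano group.

Compare the right side: two bonds form, H5-O8 and H7-C6, and two break, H5-N5 and B7-H7. C6-O8 drops to a single bond. So H7 moves from boron to carbon, and H5 moves from nitrogen to oxygen. The drawing names the bonds; when they change and at what cost it leaves open.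

Before trusting any number, fix the terms. What follows is electronic energy at B3LYP-D3(BJ)/def2-SVP in the gas phase wherever nothing else is named, with each barrier counted from the complex of the two partners. The bond orders are of Wiberg's kind, in the IAO basis and the charges are IAO charges.

Look at H7 and H5: how close have they come to C6 and O8, and how firmly do B7 and N5 hold them? In the calculation, 24% into the stretch of the path in which the bonds change, the electronic energy at B3LYP-D3(BJ)/def2-SVP in the gas phase stands at 5.8 kcal/mol above the complex of the two partners; H5-O8 is 1.66 Å long (bond order 0.11), H7-C6 is 1.69 Å long (0.18), H5-N5 is 1.05 Å long (0.78), B7-H7 is 1.25 Å long (0.76).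

Where, then, does the transition state lie? The transition state lies at 43% of the stretch of the path in which the bonds change. How high is it? The calculation gives a barrier of 8.3 kcal/mol in electronic energy above the complex of the two partners at B3LYP-D3(BJ)/def2-SVP in the gas phase. Beside it stands a barrier of 11.6 kcal/mol in electronic energy above the complex of the two partners at ωB97M-V/def2-TZVP//B3LYP-D3(BJ)/def2-SVP in the gas phase. How far have the bonds come at that point? Judged by how far the bond changes have come at the transition state, 38% on average (under 40% early, over 60% late), the transition state is early; the per cent of the stretch says where it lies on the way, which is another measure.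

Take H7 alone: which has come further at the transition state, B7-H7 or H7-C6? B7-H7 and H7-C6 are about equally far along at the transition state. Which has come further there, H7-C6 or H5-O8? H7-C6 is further along than H5-O8 at the transition state.

A pointed one for H5: do H5-O8 and H5-N5 change together, or one after the other? Along the path H5-O8 and H5-N5 change together. At what point of the stretch does each of those two bonds stand half changed? H5-O8 is half changed at 51% of the stretch of the path in which the bonds change; H5-N5 is half changed at 51% of that stretch. The path has a single stage.

Go on along the path. What do C6 and O8 hold of H7 and H5 there, and what is left of H5-N5 and B7-H7? On the computed path, 96% into the stretch of the path in which the bonds change, the electronic energy at B3LYP-D3(BJ)/def2-SVP in the gas phase stands at 11.3 kcal/mol below the complex of the two partners; H5-O8 is 0.98 Å long (bond order 0.78), H7-C6 is 1.11 Å long (0.88), H5-N5 is 1.85 Å long (0.09), B7-H7 is 1.90 Å long (0.07). Caution here: the point at 96% of that stretch is not the path's end: its energy stands 6.9 kcal/mol above the minimum at the product end of the path. The calculation finds a -18.2 kcal/mol reaction energy in electronic energy between the minima at the two ends of the path at B3LYP-D3(BJ)/def2-SVP in the gas phase for the step as drawn.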